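`C=[CH:3][C:8](=C)[CH:2](N)[CH:7]=[CH2:6]`

The bonds that have to be made and broken, C6-H3 on the one hand and H3-C3 and C2-C8 on the other, belong to this reaction: `C=[CH:3][C:8](=C)[CH:2](N)[CH:7]=[CH2:6]>>C=[C:3]=[C:8]=C.N/[CH:2]=[CH:7]\[CH3:6]`. What changes in this step is this: a carbon-hydrogen bond forms, a carbon-carbon bond breaks, a carbon-hydrogen bond breaks, two carbon-carbon single bonds become double bonds and a carbon-carbon double bond becomes a single bond; the class of this step holds steps that start from one molecule, taken from two public data sets and computed anew, that share one pattern of such changes with it. The class takes in which changing bonds share an atom and leaves out all else in a structure; in size the members go up to 10 non-hydrogen atoms. The reactant, `C=[CH:3][C:8](=C)[CH:2](N)[CH:7]=[CH2:6]`, is an open-chain triene. C3 carries H3 and a terminal methylene group, and it is bonded to C8, which carries a second terminal methylene group. C8 is also joined to C2, a saturated carbon that bears one hydrogen and the amino group. C2 is joined in turn to C7, the inner carbon of a vinyl group whose terminal carbon is C6. H3 is lost from C3 and becomes bonded to C6, and the C2-C8 bond breaks, which parts the chain into two molecules. At the saddle point the reacting atoms H3, C3, C8, C2, C7 and C6 form a ring of six atoms. One product is butatriene, `C=[C:3]=[C:8]=C`, in which C3-C8 rises to a double bond between the two inner carbons of a chain of four. The other is an enamine, `[CH3:6]/[CH:7]=[CH:2]\N`, in which C2-C7 rises to a double bond and C6-C7 drops to a single bond, C6 being now a methyl group on the same side of the new double bond as the amino group on C2, as drawn. Counted from the minimum at the reactant end of the path: electronic energies, gas phase, geometries from B3LYP-D3(BJ)/def2-SVP throughout. -0.7 kcal/mol: by so much this step's barrier moves from B3LYP/def2-SVP, 68.1 kcal/mol, to B3LYP-D3(BJ)/def2-SVP, 67.4 kcal/mol. That move has a median of -1.0 kcal/mol in its class (50 steps computed alike) and runs from -1.5 kcal/mol to -0.2 kcal/mol in eight of ten: this step lies inside that span. To estimate the barrier at B3LYP-D3(BJ)/def2-SVP of a next step computed alike, take its barrier at B3LYP/def2-SVP, add the median of the class and keep 0.8 kcal/mol as allowance; eight of ten or more of the counted steps lay inside. If nothing is added, this step's barrier at B3LYP/def2-SVP is 0.7 kcal/mol off the one at B3LYP-D3(BJ)/def2-SVP; adding the median gives 67.1 kcal/mol and leaves 0.3 kcal/mol: within the allowance. This step belongs to the 50 steps counted. With the geometries unchanged, a better level, ωB97M-V/def2-TZVP, gives this step a barrier of 77.5 kcal/mol.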